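The reactant end of the path holds two separate molecules, and the step as drawn joins them into one: `C/[CH:3]=[N+:6](/C)[O-:9].C[C:5]#[C:7]c1ncco1>>C[C@H:3]1[N:6](C)[O:9][C:5](C)=[C:7]1c1ncco1`

The step drawn here, read from left to right, is a 1,3-dipolar cycloaddition of a nitrone to an alkyne.

Take the left-hand molecule of the drawing. C3 carries a methyl group and a hydrogen and is joined by a double bond to N6. N6 bears a positive formal charge and a methyl group of its own, and it is bonded to O9, which bears a negative formal charge. The right-hand molecule is an alkyne: C5 and C7 are joined by a triple bond, C5 carries a methyl group, and C7 carries an oxazole ring, attached through the ring carbon that lies between the ring nitrogen and the ring oxygen.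

Comparing the two sides of the drawing, two bonds form: C3-C7 and O9-C5. C3, N6, O9, C5 and C7 make up a ring of five atoms in the product, and the formal charges on N6 and O9 are gone. C3-N6 drops to a single bond. C7-C5, a triple bond on the left, is drawn as a double bond on the right, with the methyl group still on C5 and the oxazole ring still on C7. C3 is now bonded to N6, C7, a methyl group and a hydrogen, and N6 keeps its methyl group and its bond to O9.

Two conventions hold from here on. Unless something else is named, an energy here is an electronic energy at B3LYP-D3(BJ)/def2-SVP in the gas phase and a barrier is counted from the complex of the two partners. By bond order is meant the Wiberg bond order in the IAO basis.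

How long are C3-C7 and O9-C5 on the climb, and where does the energy stand there? 26% into the stretch of the path in which the bonds change, the electronic energy at B3LYP-D3(BJ)/def2-SVP in the gas phase stands at 14.3 kcal/mol above the complex of the two partners; C3-C7 is 2.44 Å long (bond order 0.14), O9-C5 is 2.28 Å long (0.16).

Where does the transition state lie? The transition state is reached at 42% of the stretch of the path in which the bonds change.

How far have the bond changes come at that point? Judged by how far the bond changes have come at the transition state, 30% on average (under 40% early, over 60% late), the transition state is early; the per cent of the stretch says where it lies on the way, which is another measure.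

How high is the barrier? The calculation finds a barrier that comes to 16.5 kcal/mol above the complex of the two partners, in electronic energy at B3LYP-D3(BJ)/def2-SVP in the gas phase. Beside it stands a barrier that comes to 18.1 kcal/mol above the complex of the two partners, in electronic energy at ωB97M-V/def2-TZVP//B3LYP-D3(BJ)/def2-SVP in the gas phase. The path has a single stage.

What do C3-C7 and O9-C5 show on the descent from the transition state? 51% into the stretch of the path in which the bonds change, the electronic energy at B3LYP-D3(BJ)/def2-SVP in the gas phase stands at 15.5 kcal/mol above the complex of the two partners; C3-C7 is 2.11 Å long (bond order 0.42), O9-C5 is 2.01 Å long (0.42). At 51% of that stretch the path is not yet at its end: the energy there lies 58.3 kcal/mol above the minimum at the product end of the path. The step as drawn comes out with a -42.8 kcal/mol reaction energy between the minima at the two ends of the path, in electronic energy at B3LYP-D3(BJ)/def2-SVP in the gas phase.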